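How does the open azide in this molecule become a ring, and what does the path between the two look like?

Good question, and the way to answer it is to start at the reactant end of the path and read the drawing slowly, atom by atom. The step as drawn is `CC(C)c1ccc(/[C:7](=[N:4]\C)[N:3]=[N+:8]=[N-:1])cc1>>CC(C)c1ccc(-[c:7]2[n:4](C)[n:1][n:8][n:3]2)cc1`.

Take the left side. C7 carries a benzene ring, and that ring bears an isopropyl group. C7 is double-bonded to N4, and N4 carries a methyl group. C7 also holds N3, which is the start of the azide chain: N3 is joined to N8, and N8 is joined to N1. In that chain N8 has the formal positive charge and N1, the terminal nitrogen, has the formal negative charge.

Now take the right side. The product as drawn holds a five-membered ring of one carbon and four nitrogens, the methyl group sits on a ring nitrogen, and the benzene ring hangs on the ring carbon. The product as drawn carries no formal charges.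

As drawn, from left to right, this step is an azide-tetrazole ring closure.

Next, compare the two drawings bond by bond. N4 and N1 stand apart on the left and are joined on the right, so N4-N1 is the new bond. Other bonds stay in place and change in order, and for those a definition is needed. By bond order is meant the Wiberg bond order in the IAO basis. In the calculation the bond order of C7-N3 goes up, while those of N4-C7 and N8-N1 go down. In the drawing, with the new ring in its Kekulé form, N8-N1 is still written as a double bond, and N3-N8 drops from double to single.

That leaves some open questions to carry along the path. How high is the climb from the open form? Where does the transition state lie? In how many stages do the bonds change? And how does the ring compare in energy with the open form?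

One convention comes in here: energies are given in electronic energy at B3LYP-D3(BJ)/def2-SVP in the gas phase, unless something else is named, and a barrier is counted from the minimum at the reactant end of the path.

Keep your eye on N4 and N1, the two atoms of the new bond. In the calculation, at 32% of the stretch of the path in which the bonds change the electronic energy at B3LYP-D3(BJ)/def2-SVP in the gas phase is 13.0 kcal/mol above the minimum at the reactant end of the path, with N4-N1 at 2.20 Å (bond order 0.32).

Where does the transition state lie, then? The transition state comes at 32% of the stretch of the path in which the bonds change. Judged by how far the bond changes have come, the transition state is early.

And how high is the climb to it? It comes out as a 13.0 kcal/mol barrier in electronic energy above the minimum at the reactant end of the path at B3LYP-D3(BJ)/def2-SVP in the gas phase. Beside it stands a 13.8 kcal/mol barrier in electronic energy above the minimum at the reactant end of the path at ωB97M-V/def2-TZVP//B3LYP-D3(BJ)/def2-SVP in the gas phase.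

Now for the stages. Along the path the bonds change in one stage.

Stay with the new bond and follow it onward along the stretch. N4-N1 is half changed at 58% of the stretch of the path in which the bonds change.

Then look at the same two atoms once more, with the ring in view. On the path, at 97% of the stretch of the path in which the bonds change the electronic energy at B3LYP-D3(BJ)/def2-SVP in the gas phase is 12.1 kcal/mol below the minimum at the reactant end of the path, with N4-N1 at 1.45 Å (bond order 1.11).

At 97% of that stretch the path is not yet at its end: the energy there lies 6.1 kcal/mol above the minimum at the product end of the path. The step has a reaction energy in electronic energy between the minima at the two ends of the path at B3LYP-D3(BJ)/def2-SVP in the gas phase that comes to -18.2 kcal/mol.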